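What is the barrier of this step, and how does its value depend on the kind of energy and on the starting point of the count? Read off the structures in `CC(C)(C)[C:7]1=[CH:8]C[CH:5]=[CH:4]1.FC[CH:1]=[O:6]>>CC(C)(C)[C:7]1=[CH:4][C@@H:5]2C[C@H:8]1[O:6][C@H:1]2CF`, a tert-butyl group sits on C7, next to the reacting carbon C8, and a fluoromethyl group sits on the aldehyde carbon C1. A ring methylene links C8 to the other reacting carbon, C5. Two bonds form, C5-C1 and C8-O6. C4-C7 rises to a double bond, while C5-C4, C7-C8 and C1-O6 each drop to a single bond. As drawn, from left to right, this step is a hetero-Diels-Alder reaction of a diene with a heterodienophile.

The forecaster reasoned that the fluoromethyl group would lower the empty orbital of the carbonyl and make the aldehyde a better dienophile than a plain alkyl aldehyde. That help should stay weaker than a conjugated acceptor's. The forecaster reasoned that the tert-butyl group on C7 would make the approach of O6 to C8 cost energy. The barrier should rest on these two effects. The forecaster reasoned that the strong carbonyl pi bond would limit the energy released; it reasoned that the bicyclic product would limit it too.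

Energies are given in electronic energy at ωB97M-V/def2-TZVP//B3LYP-D3(BJ)/def2-SVP in the gas phase and a barrier is counted from the separated molecules, unless something else is named. The transition state computed for this step is the exo one; the endo one lies lower in energy. The calculation gives a 17.7 kcal/mol barrier in electronic energy above the separated molecules at ωB97M-V/def2-TZVP//B3LYP-D3(BJ)/def2-SVP in the gas phase. The blind forecast of 24.0 kcal/mol for the barrier in electronic energy above the separated molecules at ωB97M-V/def2-TZVP//B3LYP-D3(BJ)/def2-SVP in the gas phase turned out 6.3 kcal/mol too high.

Now the kind of energy. With zero-point energy included, the step shows a 20.4 kcal/mol barrier in electronic energy with zero-point energy above the separated molecules at ωB97M-V/def2-TZVP//B3LYP-D3(BJ)/def2-SVP in the gas phase. Enthalpy comes next, with a 19.4 kcal/mol barrier in enthalpy above the separated molecules at ωB97M-V/def2-TZVP//B3LYP-D3(BJ)/def2-SVP in the gas phase. Free energy brings a 33.8 kcal/mol barrier in free energy (harmonic, 1 atm) above the separated molecules at ωB97M-V/def2-TZVP//B3LYP-D3(BJ)/def2-SVP in the gas phase. The treatment of low modes after Grimme places each vibration's entropy between that of a harmonic oscillator and that of a free rotor, the softer the vibration, the closer to the rotor, while zero-point energy and enthalpy stay harmonic. That treatment brings a 34.2 kcal/mol barrier in free energy (low modes after Grimme, 1 atm) above the separated molecules at ωB97M-V/def2-TZVP//B3LYP-D3(BJ)/def2-SVP in the gas phase. The other standard state brings a 31.9 kcal/mol barrier in free energy (harmonic, 1 M) above the separated molecules at ωB97M-V/def2-TZVP//B3LYP-D3(BJ)/def2-SVP in the gas phase, and beside it stands a 32.3 kcal/mol barrier in free energy (low modes after Grimme, 1 M) above the separated molecules at ωB97M-V/def2-TZVP//B3LYP-D3(BJ)/def2-SVP in the gas phase.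

Now the starting point of the count. The two partners form a complex at the reactant end of the path, and the same saddle point then stands at a 22.8 kcal/mol barrier in electronic energy above the complex of the two partners at ωB97M-V/def2-TZVP//B3LYP-D3(BJ)/def2-SVP in the gas phase. On that zero, free energy brings a 26.8 kcal/mol barrier in free energy (harmonic, 1 atm) above the complex of the two partners at ωB97M-V/def2-TZVP//B3LYP-D3(BJ)/def2-SVP in the gas phase. The low-mode treatment brings a 26.0 kcal/mol barrier in free energy (low modes after Grimme, 1 atm) above the complex of the two partners at ωB97M-V/def2-TZVP//B3LYP-D3(BJ)/def2-SVP in the gas phase. Counted from the complex of the two partners the barrier in electronic energy at B3LYP-D3(BJ)/def2-SVP in the gas phase is 7.6 kcal/mol higher than counted from the separated molecules. The depth of the complex is no sharp number here: in a double-zeta basis close partners borrow each other's basis functions, and that lowers both the complex and the transition state by a few kcal/mol against the separated molecules.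

It remains to say where the step leads. The step has a reaction energy that comes to -16.1 kcal/mol in electronic energy between the separate, relaxed molecules of the two sides at ωB97M-V/def2-TZVP//B3LYP-D3(BJ)/def2-SVP in the gas phase. The blind forecast of -14.0 kcal/mol for the reaction energy in electronic energy between the separate, relaxed molecules of the two sides at ωB97M-V/def2-TZVP//B3LYP-D3(BJ)/def2-SVP in the gas phase turned out 2.1 kcal/mol too high. The path has a reaction energy that comes to -11.1 kcal/mol in electronic energy between the minima at the two ends of the path at ωB97M-V/def2-TZVP//B3LYP-D3(BJ)/def2-SVP in the gas phase. The minima show a reaction energy that comes to -7.1 kcal/mol in electronic energy between the minima at the two ends of the path at B3LYP-D3(BJ)/def2-SVP in the gas phase.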